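`CC(=O)N(C)c1ccc([C:2]2=[CH:3][C:9](=[O:7])[C:4](=[O:6])[O:10]2)cc1`

Two bonds have to break here, O10-C4 and C4-C9, and the drawing has no bond forming between atoms that were apart. Both breaks touch C4, so C4 ends up attached to O6 alone. Reaction as drawn: `CC(=O)N(C)c1ccc([C:2]2=[CH:3][C:9](=[O:7])[C:4](=[O:6])[O:10]2)cc1>>CC(=O)N(C)c1ccc([C:2]([CH:3]=[C:9]=[O:7])=[O:10])cc1.[C-:4]#[O+:6]`. As drawn, from left to right, this step is a loss of carbon monoxide from a furan-2,3-dione to an alpha-oxoketene.

Reading the reactant: the ring has five atoms, C2, C3, C9, C4 and O10. C4 carries O6 as a carbonyl and sits between C9 and O10. C9 carries O7 as a second carbonyl, so the two carbonyl carbons are neighbours. C2 and C3 share the ring double bond, and C2 also bears O10 and the benzene ring with its amide group. The benzene ring and the amide group are drawn alike on both sides, and no label sits on them. Take C4 and O6 out as `[C-]#[O+]` and the ring is open: what stays is the chain `CC(=O)N(C)c1ccc([C:2](=[O:10])[CH:3]=[C:9]=[O:7])cc1`. In that chain O10-C2 rises to a double bond, C3-C2 drops to a single bond and C9-C3 rises to a double bond, while in the carbon monoxide C4-O6 rises to a triple bond. C9 then has two double bonds, one to C3 and one to O7. That is all the drawing tells me, so now the path from one side to the other.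

Conventions for these notes: unless something else is named, an energy here is an electronic energy at B3LYP-D3(BJ)/def2-SVP in the gas phase, and a barrier is counted from the minimum at the reactant end of the path. The bond orders are of Wiberg's kind, in the IAO basis.

Start with O10-C4 and C4-C9 in the ring. 2% into the stretch of the path in which the bonds change, the electronic energy at B3LYP-D3(BJ)/def2-SVP in the gas phase stands at 5.9 kcal/mol above the minimum at the reactant end of the path; O10-C4 is 1.48 Å long (bond order 0.87), C4-C9 is 1.62 Å long (0.83).

Where does the transition state lie? The transition state lies at 49% of the stretch of the path in which the bonds change. The same two bonds, O10-C4 and C4-C9, are the ones to read there. 49% into the stretch of the path in which the bonds change, the electronic energy at B3LYP-D3(BJ)/def2-SVP in the gas phase stands at 28.5 kcal/mol above the minimum at the reactant end of the path; O10-C4 is 2.07 Å long (bond order 0.25), C4-C9 is 2.08 Å long (0.35).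

The point at 49% of that stretch is not the path's end: its energy stands 9.2 kcal/mol above the minimum at the product end of the path. The calculation gives a reaction energy in electronic energy between the minima at the two ends of the path at B3LYP-D3(BJ)/def2-SVP in the gas phase that comes to 19.3 kcal/mol.

How high is the barrier? The climb comes out as a barrier in electronic energy above the minimum at the reactant end of the path at B3LYP-D3(BJ)/def2-SVP in the gas phase that comes to 28.5 kcal/mol. Next to it stands a barrier in electronic energy above the minimum at the reactant end of the path at ωB97M-V/def2-TZVP//B3LYP-D3(BJ)/def2-SVP in the gas phase that comes to 27.9 kcal/mol.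

How far have the bond changes come at the transition state? Judged by how far the bond changes have come, the transition state is late.

Do O10-C4 and C4-C9 change together or one after the other? Along the path O10-C4 changes before C4-C9. O10-C4 reaches half of its change at 27% of the stretch of the path in which the bonds change, and C4-C9 reaches half of its change at 43% of that stretch. At the transition state, C4-C9 is less advanced than O10-C4. The path has a single stage. This step's reaction energy is better taken from ωB97M-V/def2-TZVP, which on the same geometries gives +12.2 kcal/mol.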